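`N[C:2](=O)[CH2:8][CH:4](O)[OH:7]`

The reactant carries a primary amide group at C2 and two hydroxyl groups at C4, and the methylene carbon C8 links these two carbons: `N[C:2](=O)[CH2:8][CH:4](O)[OH:7]>>O[CH:4]=[CH2:8].N[C:2](=O)[OH:7]`. Sorted by what happens to the bonds, this step stands with steps that start from one molecule, from two public data sets, recomputed alike, in which likewise a carbon-oxygen bond forms, a carbon-carbon bond breaks, a carbon-oxygen bond breaks and a carbon-carbon single bond becomes a double bond. Membership goes by the changing bonds and by which of them share an atom, not by what else the molecule bears; the largest member has 10 non-hydrogen atoms. C2 is the carbonyl carbon of the amide and bears its nitrogen and its carbonyl oxygen. C8 bears two hydrogens. C4 bears one hydrogen, the hydroxyl oxygen O7 and a second hydroxyl group, and is the carbon of a geminal diol. One molecule enters the step and two leave it. O7 changes partner within the step: C4-O7 breaks and C2-O7 forms. C8-C2 breaks, and this cut parts the amide carbon from the two-carbon unit. C4-C8 rises to a double bond. At the saddle point the reacting atoms C2, C8, C4 and O7 form a ring of four atoms. One product is ethenol, `[CH2:8]=[CH:4]O`, in which C4 bears the second hydroxyl group and C8 is a terminal methylene carbon. The other product is carbamic acid, `N[C:2](=O)[OH:7]`, in which O7 stands as a hydroxyl group on C2. Gas phase, electronic energies, barriers from the minimum at the reactant end of the path; the geometries come from B3LYP-D3(BJ)/def2-SVP. +0.9 kcal/mol: by so much this step's barrier moves from B3LYP-D3(BJ)/def2-SVP, 74.9 kcal/mol, to ωB97M-V/def2-TZVP, 75.8 kcal/mol. Of its class 343 steps are computed alike: for them that move has a median of +3.6 kcal/mol, and eight of ten lie between +0.9 kcal/mol and +6.6 kcal/mol: this step lies at the lower edge of that span. For a next step computed alike expect the barrier at ωB97M-V/def2-TZVP within 3.0 kcal/mol of its barrier at B3LYP-D3(BJ)/def2-SVP plus the class's median: it held in eight of ten or more of these steps. If nothing is added, this step's barrier at B3LYP-D3(BJ)/def2-SVP is 0.9 kcal/mol off the one at ωB97M-V/def2-TZVP; once the median is added the distance is 2.7 kcal/mol (the sum: 78.5 kcal/mol): within the allowance; for this one step adding the median widens the miss. This step is one of the 343 steps counted.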